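`c1ccc([S@:4]([S:5][CH3:8])=[O:9])nc1>>[CH2:8]=[S:5].c1ccc([S:4][OH:9])nc1`

`N#CC[S@:4]([S:5][CH3:8])=[O:9]>>[CH2:8]=[S:5].N#CC[S:4][OH:9]`

The pair shown is made of two reactions of a single class: each time, from left to right as drawn, a syn elimination of a thiosulfinate over five centres, giving a thiocarbonyl compound and a sulfenic acid.

The single change between the two structures is the group on S4: a 2-pyridyl ring in the 2-pyridyl member, a cyanomethyl group in the cyanomethyl member. On the left-hand side of each reaction stands one molecule, the thiosulfinate, in which S4 carries that group, a doubly bonded O9 and S5, and S5 carries the methyl carbon C8, with H8 among its three hydrogens. On the right-hand side stand two molecules. One is the thiocarbonyl compound, made up of C8, S5 and the two hydrogens left on C8. The other is the sulfenic acid, in which S4 carries the group and O9, and O9 carries the former H8. In both members the H8-O9 bond forms, the H8-C8 bond breaks and the S5-S4 bond breaks. C8-S5 rises to a double bond, and S4-O9 drops to a single bond. The varied group sits directly on S4, an atom whose bonds change, on each side of the reaction. In the 2-pyridyl member it is bound through the ring carbon next to the ring nitrogen, in the cyanomethyl member through the methylene carbon that bears the cyano group.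

The structures of reactants and products were optimised once, in the gas phase, and both media use them; two reaction energies within 1.0 kcal/mol of each other are too close to call; otherwise the more negative one is named as the lower; the reaction energies compared are electronic ones, from the single level B3LYP-D3(BJ)/def2-SVP; for both members the reaction energy is taken between the separate, relaxed molecules of the two sides, right-hand side less left-hand side. In the gas phase the 2-pyridyl member shows a reaction energy of 16.9 kcal/mol, the cyanomethyl member one of 19.6 kcal/mol, so that the 2-pyridyl member lies 2.7 kcal/mol lower. Taken in a conductor-like polarizable continuum model of toluene, the reaction energy is 16.7 kcal/mol in the 2-pyridyl member's case and 18.6 kcal/mol in the cyanomethyl member's; the 2-pyridyl member's reaction energy is the lower of the two, by 1.9 kcal/mol. The cyanomethyl member's reaction energy less the 2-pyridyl member's equals the energy of an exchange on paper, in which the cyanomethyl member's reaction runs forwards and the 2-pyridyl member's backwards. The shifts from the gas phase to the conductor-like model of toluene are -0.2 kcal/mol (the 2-pyridyl member) and -1.0 kcal/mol (the cyanomethyl member); the difference between the two changes by 0.8 kcal/mol, from +2.7 kcal/mol to +1.9 kcal/mol. From 64 reactions of this class 82 pairs were formed and counted: a pair's difference changes by a median of 0.2 kcal/mol, against 1.2 kcal/mol for a reaction energy alone, both as sizes; in eight pairs out of ten the change is 0.6 kcal/mol or less; a lower member is named in the gas phase in 65 pairs; in the conductor-like model of toluene that member stays lower in 62, gives way in none, and the call is too close in 3; the pairs counted for the class include this pair. Given a further pair from this class, take the difference as it stands in the gas phase and use that value in the conductor-like model of toluene: eight pairs out of ten stay within 0.6 kcal/mol; the lower member stays the lower in 62 of 65 pairs that can be ranked; for a single reaction energy the median shift is 1.2 kcal/mol: at least twice a difference's 0.2 kcal/mol; the counts compare one setting with the other and give no verdict on the continuum model. For this pair the rule is off by 0.8 kcal/mol, a miss outside the 0.6 kcal/mol that covers eight pairs in ten; and the 2-pyridyl member keeps the lower reaction energy from the gas phase to the conductor-like model of toluene.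

How often such an estimate holds was counted on some computed cases of the class; for further cases it may hold less often.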